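`N#[C:7][CH:2](N)[CH2:5][CH:6]=O`

Let us put the bond changes on the board. C6-C7 forms. C2-C7 breaks, and C5-C6 breaks. C2-C5, drawn single in the reactant, rises to a double bond in the product. The whole step is `N#[C:7][CH:2](N)[CH2:5][CH:6]=O>>N[CH:2]=[CH2:5].N#[C:7][CH:6]=O`.

We read the reactant `N#[C:7][CH:2](N)[CH2:5][CH:6]=O` atom by atom. C2 carries the amino group and the cyano carbon C7. Its neighbour C5 is a methylene, and C5 is joined to the aldehyde carbon C6. The cyano group leaves C2 and arrives at C6, while C6 lets go of C5. What remains of the chain is the enamine `C=CN`, and the aldehyde carbon with its new cyano group is `N#CC=O`. One molecule becomes two.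

The four atoms that take part are C2, C5, C6 and C7. At the saddle point they form a ring of four atoms.

The saddle point and the minima on both sides of it are optimised at B3LYP-D3(BJ)/def2-SVP, in the gas phase. Every other level we look at is a single point on those geometries. That leaves us with questions. How high is the climb over this four-membered arrangement? How much does the number move when we change the level and keep the geometries? Does the energy of the step itself move as well?

We need a convention for what comes next: unless something else is named, an energy here is an electronic energy at B3LYP-D3(BJ)/def2-SVP in the gas phase, and a barrier is counted from the minimum at the reactant end of the path.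

We begin with the shifts. The calculation gives that, in electronic energy in the gas phase, the change from B3LYP-D3(BJ)/def2-SVP to B3LYP/def2-SVP//B3LYP-D3(BJ)/def2-SVP moves the barrier, counted from the minimum at the reactant end of the path, by 0.4 kcal/mol, which counts as about the same. We turn to the next level on the board. Here the calculation gives that, in electronic energy in the gas phase, the change from B3LYP-D3(BJ)/def2-SVP to M06-2X/def2-TZVP//B3LYP-D3(BJ)/def2-SVP raises the barrier, counted from the minimum at the reactant end of the path, by 1.4 kcal/mol. For the remaining level we find that, in electronic energy in the gas phase, the change from B3LYP-D3(BJ)/def2-SVP to ωB97M-V/def2-TZVP//B3LYP-D3(BJ)/def2-SVP moves the barrier, counted from the minimum at the reactant end of the path, by 1.0 kcal/mol, which counts as about the same.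

Now the barriers themselves, in that order of levels. The calculation gives that, on the geometries optimised at B3LYP-D3(BJ)/def2-SVP, the saddle point's and those of the minima on both sides, the barrier in electronic energy above the minimum at the reactant end of the path in the gas phase comes to 55.9 kcal/mol at B3LYP-D3(BJ)/def2-SVP, 56.2 kcal/mol at B3LYP/def2-SVP, 57.3 kcal/mol at M06-2X/def2-TZVP and 56.8 kcal/mol at ωB97M-V/def2-TZVP.

The energy of the step goes on the board in the same order. At the geometry's own level the calculation gives a 21.1 kcal/mol reaction energy in electronic energy between the minima at the two ends of the path at B3LYP-D3(BJ)/def2-SVP in the gas phase. Then comes a 21.1 kcal/mol reaction energy in electronic energy between the minima at the two ends of the path at B3LYP/def2-SVP//B3LYP-D3(BJ)/def2-SVP in the gas phase. On the third line we write a 24.2 kcal/mol reaction energy in electronic energy between the minima at the two ends of the path at M06-2X/def2-TZVP//B3LYP-D3(BJ)/def2-SVP in the gas phase. The fourth line holds a 25.1 kcal/mol reaction energy in electronic energy between the minima at the two ends of the path at ωB97M-V/def2-TZVP//B3LYP-D3(BJ)/def2-SVP in the gas phase.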